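Before any number, look at what the drawings themselves give. In the diene `C[C:4]1=[CH:1][CH:6]=[CH:2]C1` the two reacting ends are C4 and C2. C4 carries the methyl group, C2 carries only a hydrogen, and C1 and C6 lie between them. In the alkene `NC(=O)[CH:7]=[CH2:9]`, C7 carries the amide group and C9 is a bare methylene end. Each molecule thus has one substituted and one unsubstituted end.

What has to be known at the outset? Which end meets which. In the ortho pairing, C4 meets C7 and C2 meets C9: `C[C:4]1=[CH:1][CH:6]=[CH:2]C1.NC(=O)[CH:7]=[CH2:9]>>C[C@@:4]12C[C@@H:2]([CH:6]=[CH:1]1)[CH2:9][C@H:7]2C(N)=O`. In the meta pairing, C4 meets C9 and C2 meets C7: `C[C:4]1=[CH:1][CH:6]=[CH:2]C1.NC(=O)[CH:7]=[CH2:9]>>C[C@:4]12C[C@H:2]([CH:6]=[CH:1]1)[C@H:7](C(N)=O)[CH2:9]2`. Each pairing then goes by two names, endo and exo, with the same bonds forming. The drawings above carry the endo products, and the exo ortho and exo meta products are `C[C@:4]12[CH:1]=[CH:6][C@H:2]([CH2:9][C@H:7]1C(N)=O)C2` and `C[C@@:4]12[CH:1]=[CH:6][C@@H:2](C1)[C@@H:7](C(N)=O)[CH2:9]2`. On all four paths two bonds form, C1-C6 gains double-bond character, and C4-C1, C6-C2 and C7-C9 drop to single bonds. The reacting atoms form a ring of six atoms each time.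

That leaves three open questions. Does the pairing matter for the barrier? Does endo against exo matter? Do the two new bonds grow evenly? The drawings alone leave all three unanswered, and the saddle points have to be examined.

By bond order is meant the Wiberg bond order in the IAO basis, by charge the IAO charge, at B3LYP-D3(BJ)/def2-SVP. What is the state of the new bonds in the ortho structures? C4-C7 stands at 28% of its change in bond order at the transition state of the endo ortho path, and C2-C9 stands at 46% of its change in bond order. The exo partner needs its own check: C4-C7 stands at 28% of its change in bond order at the transition state of the exo ortho path, and C2-C9 stands at 47% of its change in bond order. The same question goes to the meta pairing. C4-C9 stands at 44% of its change in bond order at the transition state of the endo meta path, and C2-C7 stands at 32% of its change in bond order. Its exo partner needs the same check: C4-C9 stands at 43% of its change in bond order at the transition state of the exo meta path, and C2-C7 stands at 34% of its change in bond order. Where does this place the saddle points along the paths? The transition state is early in all four paths.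

Does the charge on the alkene carbons tell the pairings apart? The endo ortho structure has a charge of -0.23 e on C7 at the transition state of the endo ortho path and a charge of -0.25 e on C9. The endo meta structure has a charge of -0.26 e on C9 at the transition state of the endo meta path and a charge of -0.21 e on C7.

Now for the heights, all taken from one common zero. Barriers are counted from the separated molecules; unless something else is named they are given in electronic energy, in the gas phase, at ωB97M-V/def2-TZVP//B3LYP-D3(BJ)/def2-SVP. The calculation comes to a barrier of 12.2 kcal/mol in electronic energy above the separated molecules at ωB97M-V/def2-TZVP//B3LYP-D3(BJ)/def2-SVP in the gas phase on the endo ortho path. Next comes a barrier of 12.2 kcal/mol in electronic energy above the separated molecules at ωB97M-V/def2-TZVP//B3LYP-D3(BJ)/def2-SVP in the gas phase on the exo ortho path. The meta pairing brings a barrier of 13.3 kcal/mol in electronic energy above the separated molecules at ωB97M-V/def2-TZVP//B3LYP-D3(BJ)/def2-SVP in the gas phase on the endo meta path. Beside it stands a barrier of 13.0 kcal/mol in electronic energy above the separated molecules at ωB97M-V/def2-TZVP//B3LYP-D3(BJ)/def2-SVP in the gas phase on the exo meta path.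

Can the two ortho paths be told apart? The barrier in electronic energy above the separated molecules at ωB97M-V/def2-TZVP//B3LYP-D3(BJ)/def2-SVP in the gas phase of the exo ortho path and that of the endo ortho path lie 0.0 kcal/mol apart, which counts as about the same. And the verdict on that pair? The exo ortho path and the endo ortho path lie too close to name a winner. How wide is the whole field? The four paths show a range of 1.1 kcal/mol between the lowest and the highest value of the barrier in electronic energy above the separated molecules at ωB97M-V/def2-TZVP//B3LYP-D3(BJ)/def2-SVP in the gas phase in the series.

Does the pairing matter among the endo paths? The barrier in electronic energy above the separated molecules at ωB97M-V/def2-TZVP//B3LYP-D3(BJ)/def2-SVP in the gas phase on the endo ortho path, 12.2 kcal/mol, is lower than that on the endo meta path, 13.3 kcal/mol. And among the exo paths? The barrier in electronic energy above the separated molecules at ωB97M-V/def2-TZVP//B3LYP-D3(BJ)/def2-SVP in the gas phase on the exo ortho path, 12.2 kcal/mol, and that on the exo meta path, 13.0 kcal/mol, are about the same.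

What of the products at the end of each path? In rising order of the reaction energy in electronic energy between the separate, relaxed molecules of the two sides at ωB97M-V/def2-TZVP//B3LYP-D3(BJ)/def2-SVP in the gas phase: the exo ortho path, -30.8 kcal/mol, and the exo meta path, -30.6 kcal/mol, and the endo meta path, -29.9 kcal/mol, and the endo ortho path, -29.8 kcal/mol, about the same.

One question about the saddle points remains: which new bond has come further in the ortho structures? At the transition state of the endo ortho path, C4-C7 is less advanced than C2-C9. The exo structure needs the same check, and there C2-C9 is further along than C4-C7 at the transition state of the exo ortho path.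

Last, how much do the ortho heights hang on the method for the energies? The method that built the geometries comes to a barrier of 6.4 kcal/mol in electronic energy above the separated molecules at B3LYP-D3(BJ)/def2-SVP in the gas phase on the endo ortho path. Beside it stands a barrier of 5.9 kcal/mol in electronic energy above the separated molecules at B3LYP-D3(BJ)/def2-SVP in the gas phase on the exo ortho path.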